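Two bonds have to be made in `[CH:8]#[N+:2][NH-:5].CC(=O)c1ccc([C:1]#[CH:4])cc1>>CC(=O)c1ccc(-[c:1]2[nH:5][n:2][cH:8][cH:4]2)cc1`: C8-C4 and N5-C1. The drawing shows no bond broken outright. C8-N2 and C4-C1, each drawn triple on the left, stand in the new ring on the right. In `[CH:8]#[N+:2][NH-:5]`, N2 carries the formal positive charge and N5 the formal negative one, and the product `CC(=O)c1ccc(-[c:1]2[cH:4][cH:8][n:2][nH:5]2)cc1` carries neither. The atoms C8 and N5 are the two ends of `[CH:8]#[N+:2][NH-:5]`, and C4 and C1 are the two ends of the triple bond in `[CH:4]#[C:1]c1ccc(C(C)=O)cc1`, so a ring of five atoms closes, holding C1, C4, C8, N2 and N5. The aryl group with its acetyl substituent stays bonded to C1, and C8, C4 and N5 each keep their hydrogen.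

As drawn, from left to right, this step is a 1,3-dipolar cycloaddition of a nitrile imine to an alkyne.

How high is the saddle point between these structures? And what becomes of that figure when the kind of energy, the level of theory and the medium are changed?

Energies are given in electronic energy at ωB97M-V/def2-TZVP//B3LYP-D3(BJ)/def2-SVP in the gas phase and a barrier is counted from the separated molecules, unless something else is named. On that footing, the calculation places the saddle point at a barrier of 8.4 kcal/mol in electronic energy above the separated molecules at ωB97M-V/def2-TZVP//B3LYP-D3(BJ)/def2-SVP in the gas phase. The next kind of energy carries the zero-point term, and there the step has a barrier of 9.2 kcal/mol in electronic energy with zero-point energy above the separated molecules at ωB97M-V/def2-TZVP//B3LYP-D3(BJ)/def2-SVP in the gas phase. Enthalpy comes next, with a barrier of 8.8 kcal/mol in enthalpy above the separated molecules at ωB97M-V/def2-TZVP//B3LYP-D3(BJ)/def2-SVP in the gas phase.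

The free energy of activation is the difference in Gibbs free energy between the transition state and the separated reactants, at a stated temperature and standard state.

The harmonic treatment yields a barrier of 19.8 kcal/mol in free energy (harmonic, 1 atm) above the separated molecules at ωB97M-V/def2-TZVP//B3LYP-D3(BJ)/def2-SVP in the gas phase. The treatment of the low modes is the next choice, and it yields a barrier of 20.8 kcal/mol in free energy (low modes after Grimme, 1 atm) above the separated molecules at ωB97M-V/def2-TZVP//B3LYP-D3(BJ)/def2-SVP in the gas phase. The standard state is the last choice. For the harmonic treatment the step then has a barrier of 17.9 kcal/mol in free energy (harmonic, 1 M) above the separated molecules at ωB97M-V/def2-TZVP//B3LYP-D3(BJ)/def2-SVP in the gas phase. The corresponding figure for the treated low modes is a barrier of 18.9 kcal/mol in free energy (low modes after Grimme, 1 M) above the separated molecules at ωB97M-V/def2-TZVP//B3LYP-D3(BJ)/def2-SVP in the gas phase.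

Now the level of theory. With the saddle point and the minima on both sides kept as optimised at B3LYP-D3(BJ)/def2-SVP, the barrier in electronic energy above the separated molecules in the gas phase comes to 4.9 kcal/mol at B3LYP-D3(BJ)/def2-SVP, 3.7 kcal/mol at B3LYP-D3(BJ)/6-31G(d), 4.2 kcal/mol at PBE0-D3(BJ)/def2-SVP and 8.4 kcal/mol at ωB97M-V/def2-TZVP. In electronic energy in the gas phase, the change from B3LYP-D3(BJ)/def2-SVP to B3LYP-D3(BJ)/6-31G(d)//B3LYP-D3(BJ)/def2-SVP lowers the barrier, counted from the separated molecules, by 1.2 kcal/mol. In electronic energy in the gas phase, the change from B3LYP-D3(BJ)/def2-SVP to PBE0-D3(BJ)/def2-SVP//B3LYP-D3(BJ)/def2-SVP moves the barrier, counted from the separated molecules, by 0.7 kcal/mol: the two values count as about the same.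

Two solvents come last, each under two continuum models. Going from the gas phase to a conductor-like polarizable continuum model of acetonitrile at B3LYP-D3(BJ)/def2-SVP, in electronic energy, raises the barrier, counted from the separated molecules, by 2.1 kcal/mol, and going from the gas phase to the SMD (solvation model based on density) continuum model of acetonitrile at B3LYP-D3(BJ)/def2-SVP, in electronic energy, raises the barrier, counted from the separated molecules, by 1.1 kcal/mol. Going from the gas phase to a conductor-like polarizable continuum model of toluene at B3LYP-D3(BJ)/def2-SVP, in electronic energy, raises the barrier, counted from the separated molecules, by 1.2 kcal/mol, and going from the gas phase to the SMD (solvation model based on density) continuum model of toluene at B3LYP-D3(BJ)/def2-SVP, in electronic energy, moves the barrier, counted from the separated molecules, by 0.3 kcal/mol: the two values count as about the same.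

Where does the step lead? The ring closure comes to a reaction energy of -107.7 kcal/mol in electronic energy between the minima at the two ends of the path at ωB97M-V/def2-TZVP//B3LYP-D3(BJ)/def2-SVP in the gas phase. The calculation also has a reaction energy of -104.8 kcal/mol in electronic energy between the minima at the two ends of the path at B3LYP-D3(BJ)/def2-SVP in the gas phase.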